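`CC(C)(C)[C:5](C(=[OH+])[C:7](Cl)=[CH2:8])=[CH2:4]`

Student: What has to happen in this cation for its ring to close?

Tutor: Begin with the one bond that has to be made, C8-C4, and read it off the reaction as drawn: `CC(C)(C)[C:5](C(=[OH+])[C:7](Cl)=[CH2:8])=[CH2:4]>>CC(C)(C)[C:5]1=C(O)[C+:7](Cl)[CH2:8][CH2:4]1`. Drawn that way, the step breaks no bond outright. Four bonds change their drawn order instead. C8-C7 drops to a single bond, C5-C4 drops to a single bond, the carbon-oxygen bond drops to a single bond, and the bond from C5 to the oxygen-bearing carbon rises to a double bond.

Now go through the left side slowly, atom by atom. A central carbon carries the protonated oxygen, and that oxygen holds the formal positive charge. This carbon is joined to C5 on one side and to C7 on the other. C5 bears the tert-butyl group and ends in the methylene carbon C4. C7 bears the chlorine and ends in the methylene carbon C8. The chain therefore has a methylene end on each arm, and joining C4 to C8 closes a ring of five atoms: C4, C5, the central carbon, C7 and C8.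

On the right side, the oxygen is a neutral hydroxyl group, the central carbon is double-bonded to C5, and the formal positive charge stands on C7, beside the chlorine.

The step drawn here, read from left to right, is a Nazarov cyclisation.

With the structures clear, we can follow the path. The level is B3LYP-D3(BJ)/def2-SVP in the gas phase and the energies are given in electronic energy, unless something else is named; a barrier is counted from the minimum at the reactant end of the path. Bond orders are Wiberg bond orders in the IAO basis. The path has a single stage.

The bond to watch is C8-C4, so take its two carbons as your guide. 1% into the stretch of the path in which the bonds change, the electronic energy at B3LYP-D3(BJ)/def2-SVP in the gas phase stands at 4.4 kcal/mol above the minimum at the reactant end of the path; C8-C4 is 2.70 Å long (bond order 0.09).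

Where does the transition state lie? The transition state comes at 42% of the stretch of the path in which the bonds change.

And what does C8-C4 look like there? 42% into the stretch of the path in which the bonds change, the electronic energy at B3LYP-D3(BJ)/def2-SVP in the gas phase stands at 11.4 kcal/mol above the minimum at the reactant end of the path; C8-C4 is 2.26 Å long (bond order 0.36).

How high is the barrier? The climb comes out as a barrier in electronic energy above the minimum at the reactant end of the path at B3LYP-D3(BJ)/def2-SVP in the gas phase that comes to 11.4 kcal/mol. Right beside it stands a barrier in electronic energy above the minimum at the reactant end of the path at ωB97M-V/def2-TZVP//B3LYP-D3(BJ)/def2-SVP in the gas phase that comes to 12.5 kcal/mol.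

How far has the bond change come at the transition state? Judged by how far the bond change has come at the transition state, 34% (under 40% early, over 60% late), the transition state is early; the per cent of the stretch says where it lies on the way, which is another measure.

Where on the path does C8-C4 pass the middle of its change? C8-C4 reaches half of its change at 54% of the stretch of the path in which the bonds change.

Now return to the two methylene carbons, C8 and C4. 96% into the stretch of the path in which the bonds change, the electronic energy at B3LYP-D3(BJ)/def2-SVP in the gas phase stands at 13.1 kcal/mol below the minimum at the reactant end of the path; C8-C4 is 1.60 Å long (bond order 0.93).

At 96% of that stretch the path is not yet at its end: the energy there lies 10.6 kcal/mol above the minimum at the product end of the path. The calculation gives a -23.7 kcal/mol reaction energy in electronic energy between the minima at the two ends of the path at B3LYP-D3(BJ)/def2-SVP in the gas phase.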